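In `CO[c:2]1o[cH:3][cH:4][cH:1]1` the carbon C2 carries the methoxy group and is bonded to the ring oxygen and to C1, and C3, the other carbon bonded to that oxygen, carries a hydrogen and is bonded to C4. The five-membered ring is closed by the bond between C4 and C1, and each of these two carbons carries a hydrogen. In `N#Cc1cccc([CH:5]=[O:8])c1` the aldehyde carbon C5 carries a hydrogen, the oxygen O8 and a benzene ring, and a cyano group sits on that benzene ring two ring bonds from the carbon attached to C5. Neither C5 nor O8 bears any group that varies in this series: the aldehyde partner is the same molecule throughout.

These two molecules combine as drawn in `CO[c:2]1o[cH:3][cH:4][cH:1]1.N#Cc1cccc([CH:5]=[O:8])c1>>CO[C@@:2]12O[C@@H:3]([CH:4]=[CH:1]1)[O:8][C@@H:5]2c1cccc(C#N)c1`. Two bonds form, C2-C5 and C3-O8, and the ring oxygen remains bonded to both C2 and C3, as the product `CO[C@@:2]12[CH:1]=[CH:4][C@@H:3]([O:8][C@@H:5]1c1cccc(C#N)c1)O2` shows. In the drawing C1-C4 rises to a double bond, C2-C1 drops to a single bond, C4-C3 drops to a single bond and C5-O8 drops to a single bond. C2, C3 and C5 each go from three neighbours to four, and O8 goes from one neighbour to two. In all four members the reacting atoms form a ring of six atoms at the transition state.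

The members differ at one place, the group on C2, so the change sits directly on a reacting atom and is separated from C3 by the ring oxygen. Alongside the methoxy member stand `CS[c:2]1[cH:1][cH:4][cH:3]o1`, which carries the methylthio group, `CC[c:2]1[cH:1][cH:4][cH:3]o1`, which carries the ethyl group, and `Br[c:2]1[cH:1][cH:4][cH:3]o1`, which carries the bromo group. Grouped by the atom bonded to C2, the methoxy and methylthio members form a pair: oxygen in the one, sulfur in the other, each with a methyl group beyond it. The ethyl member puts a carbon on C2, and the bromo member a bromine atom with nothing beyond it. The remaining two members are taken as a second pair, though they share no bonded element.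

Some questions are open at this point. How high is the barrier in each member, and do the two pairs differ from each other? What does the reaction energy do from one member to the next?

Unless the sentence names something else, read every energy as electronic energy at ωB97M-V/def2-TZVP on geometries from B3LYP-D3(BJ)/def2-SVP in the gas phase and every barrier as measured from the separated molecules. The members are compared by their exo transition states, and the endo ones are left out. Take the pair with oxygen or sulfur on C2: in the calculation, the barrier in electronic energy above the separated molecules at ωB97M-V/def2-TZVP//B3LYP-D3(BJ)/def2-SVP in the gas phase for the methoxy member, 23.7 kcal/mol, and that for the methylthio member, 24.2 kcal/mol, are about the same. For the second pair, the barrier in electronic energy above the separated molecules at ωB97M-V/def2-TZVP//B3LYP-D3(BJ)/def2-SVP in the gas phase for the ethyl member, 22.7 kcal/mol, and that for the bromo member, 23.5 kcal/mol, are about the same. The calculation finds a range of 1.5 kcal/mol between the lowest and the highest value of the barrier in electronic energy above the separated molecules at ωB97M-V/def2-TZVP//B3LYP-D3(BJ)/def2-SVP in the gas phase in the series.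

Now the reaction energies, taken in the same order of members. The methoxy product comes with a reaction energy for the methoxy member of -0.5 kcal/mol in electronic energy between the separate, relaxed molecules of the two sides at ωB97M-V/def2-TZVP//B3LYP-D3(BJ)/def2-SVP in the gas phase. The methylthio product `CS[C@@]12C=C[C@@H](O[C@@H]1c1cccc(C#N)c1)O2` has a reaction energy for the methylthio member of 2.2 kcal/mol in electronic energy between the separate, relaxed molecules of the two sides at ωB97M-V/def2-TZVP//B3LYP-D3(BJ)/def2-SVP in the gas phase. With `CC[C@@]12C=C[C@@H](O[C@@H]1c1cccc(C#N)c1)O2` goes a reaction energy for the ethyl member of 1.3 kcal/mol in electronic energy between the separate, relaxed molecules of the two sides at ωB97M-V/def2-TZVP//B3LYP-D3(BJ)/def2-SVP in the gas phase. For `N#Cc1cccc([C@H]2O[C@@H]3C=C[C@@]2(Br)O3)c1` the figure is a reaction energy for the bromo member of 0.8 kcal/mol in electronic energy between the separate, relaxed molecules of the two sides at ωB97M-V/def2-TZVP//B3LYP-D3(BJ)/def2-SVP in the gas phase.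

Turning to the transition state: the bond orders are of Wiberg's kind, in the IAO basis and the charges are IAO charges, at B3LYP-D3(BJ)/def2-SVP. How far have C2-C5 and C3-O8 come there, and what distances separate the atoms? The transition state is central in all four members. The optimised structure has C2-C5 at 2.00 Å and C3-O8 at 1.84 Å at the transition state of the methoxy member, and C2-C5 and C3-O8 are about equally far along at the transition state of the methoxy member. Beside it stands C2-C5 at 2.04 Å and C3-O8 at 1.80 Å at the transition state of the methylthio member, and C3-O8 and C2-C5 are about equally far along at the transition state of the methylthio member. Two further pairs of distances belong here: C2-C5 at 1.96 Å and C3-O8 at 1.89 Å at the transition state of the ethyl member, and C2-C5 at 1.99 Å and C3-O8 at 1.87 Å at the transition state of the bromo member.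

One quantity remains on the atom that bears the varying group: what charge does C2 carry at the transition state? Across the four groups on C2, in rising order of the charge on C2 at the transition state: the methylthio member, 0.04 e; the bromo member, 0.08 e; the ethyl member, 0.18 e; the methoxy member, 0.35 e. What of C5, the atom that C2 bonds to in the new carbon-carbon bond? The pair with oxygen or sulfur on C2 shows a charge of 0.07 e on C5 at the transition state of the methoxy member and a charge of 0.09 e on C5 at the transition state of the methylthio member. The second pair shows a charge of 0.10 e on C5 at the transition state of the ethyl member and a charge of 0.11 e on C5 at the transition state of the bromo member.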